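At the reactant end of the path lie two molecules, every bond still as drawn on the left of the scheme: the nitrone `COC(=O)C[N+:6](=[CH2:1])[O-:9]` and the alkene `C[C:3](C(F)(F)F)=[CH2:5]`. The reaction as drawn is `COC(=O)C[N+:6](=[CH2:1])[O-:9].C[C:3](C(F)(F)F)=[CH2:5]>>COC(=O)C[N:6]1[CH2:1][CH2:5][C@@:3](C)(C(F)(F)F)[O:9]1`. The step drawn here, read from left to right, is a 1,3-dipolar cycloaddition of a nitrone to an alkene.

In the nitrone, N6 carries the positive formal charge and O9 the negative one. N6 is joined to O9 by a single bond and to C1, a methylene end, by a double bond, and its remaining neighbour is a methylene carbon that bears the methyl ester group. In the alkene, C5 is a methylene end, doubly bonded to C3, and C3 bears a methyl group and a trifluoromethyl group.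

On the right of the scheme, both formal charges are gone. The product holds a five-membered ring. Going round it, N6 is bonded to C1, C1 to C5, C5 to C3, C3 to O9 and O9 back to N6. Two bonds form, C1-C5 and O9-C3. C1-N6 drops to a single bond, and C5-C3 drops to a single bond. C3 now has four different neighbours: the methyl group, the trifluoromethyl group, C5 and O9. The path followed here runs through an exo transition state. Endo and exo go by the alkene's methyl group here, and not by its trifluoromethyl group.

How the energy runs along the way cannot be read from the drawing, and for that the calculation is needed. Unless something else is named, barriers are counted from the complex of the two partners and given in electronic energy, in the gas phase, at B3LYP-D3(BJ)/def2-SVP. By bond order is meant the Wiberg bond order in the IAO basis.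

Along the path, attention goes to the atoms of the two new bonds, C1 with C5 and O9 with C3: at 25% of the stretch of the path in which the bonds change, the electronic energy at B3LYP-D3(BJ)/def2-SVP in the gas phase is 7.0 kcal/mol above the complex of the two partners, with C1-C5 at 2.42 Å (bond order 0.17), O9-C3 at 2.35 Å (0.13).

How high does the path climb? The calculation gives a 9.9 kcal/mol barrier at B3LYP-D3(BJ)/def2-SVP in the gas phase, in electronic energy, above the complex of the two partners. Beside it stands a 13.6 kcal/mol barrier at ωB97M-V/def2-TZVP//B3LYP-D3(BJ)/def2-SVP in the gas phase, in electronic energy, above the complex of the two partners.

Where on the way does this saddle point lie? 44% of the stretch of the path in which the bonds change lies before the transition state.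

And how far have the two forming bonds come at the saddle point? At the transition state the two forming bonds stand, on average, at 35% of their change in bond order; under 40% counts as early and over 60% as late, so it is early; the per cent of the stretch measures something else, the place on the way. Along the path the bonds change in one stage.

Past the saddle point, C1, C5, O9 and C3 are again the atoms to read: at 50% of the stretch of the path in which the bonds change, the electronic energy at B3LYP-D3(BJ)/def2-SVP in the gas phase is 9.6 kcal/mol above the complex of the two partners, with C1-C5 at 2.07 Å (bond order 0.50), O9-C3 at 2.13 Å (0.34). From the point at 50% of that stretch the energy has 37.8 kcal/mol yet to fall to the minimum at the product end of the path. The whole step comes to a -28.2 kcal/mol reaction energy at B3LYP-D3(BJ)/def2-SVP in the gas phase, in electronic energy, between the minima at the two ends of the path.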